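`C[C:6]([CH:2]=[CH2:9])=[CH2:1].N#C[C:7]#[C:3]C#N`

The ring of six atoms in which the bonds change at the saddle point runs through C1, C6, C2, C9, C7 and C3 and back to C1, in this reaction: `C[C:6]([CH:2]=[CH2:9])=[CH2:1].N#C[C:7]#[C:3]C#N>>C[C:6]1=[CH:2][CH2:9][C:7](C#N)=[C:3](C#N)[CH2:1]1`. As drawn, from left to right, this step is a Diels-Alder reaction with an alkyne as the dienophile.

The diene is isoprene, `[CH2:9]=[CH:2][C:6](=[CH2:1])C`, an open chain of four carbon atoms, C1, C6, C2 and C9, with the double bonds C6-C1 and C9-C2 joined through the single bond C2-C6. Both ends of the chain are methylene carbons: C1 and C9 each bear two hydrogens. C2 bears one hydrogen, and C6 bears a methyl group, the only substituent on the diene chain. The dienophile is dicyanoacetylene, `N#C[C:7]#[C:3]C#N`. Its carbons C7 and C3 are joined by a triple bond, and each bears one cyano group and no hydrogen. Exchanging C7 and C3 gives the same structure, so the methyl group of the diene leaves a single way of joining the two molecules as far as the constitution goes.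

Two bonds form between the molecules: C9-C7 links one end of the diene to one alkyne carbon, and C1-C3 links the other end to the other alkyne carbon. In the same step C6-C1 drops to a single bond, C9-C2 drops to a single bond, C2-C6 rises to a double bond, and C7-C3 drops to a double bond. No bond breaks, and no hydrogen passes from one atom to another. The cyano groups and the methyl group stay intact on the atoms that bear them.

The product, `C[C:6]1=[CH:2][CH2:9][C:7](C#N)=[C:3](C#N)[CH2:1]1`, is one carbocycle closed by the two new bonds. C1 and C9 are now ring methylene groups, the methyl group stands on the new double bond at C6, and both cyano groups stand on the double bond C7-C3.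

In this class two molecules meet at the saddle point; level, geometries and harmonic frequencies: B3LYP-D3(BJ)/def2-SVP; ideal gases, 298.15 K, 1 atm each; barriers count from the separated molecules. A Gibbs free energy of activation adds to the electronic barrier the changes in zero-point energy, thermal enthalpy and, times minus the temperature, entropy. In electronic energy 10.8 kcal/mol, in free energy 21.8 kcal/mol: this reaction's correction comes to +11.0 kcal/mol. Two molecules become one unit at the saddle point, so free motion turns into vibration: the entropy term alone comes to +10.8 kcal/mol. Four in five of 78 counted reactions of the class show a correction from +11.3 kcal/mol to +12.6 kcal/mol, median +12.2 kcal/mol; here it lies under that range. Among these reactions a correction of +12.2 kcal/mol brought the electronic barrier to the one in free energy, within a margin of 0.9 kcal/mol, in at least four cases in five. 10.8 kcal/mol plus 12.2 kcal/mol makes 23.0 kcal/mol; computed: 21.8 kcal/mol; the gap, 1.2 kcal/mol, lies outside the margin.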